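`C[C@H:6]1[C:5](=[O:9])[CH2:4][CH:3]=[C:2]1c1ccoc1`

Let us start at the board with the five-membered ring as drawn. C5 carries the carbonyl oxygen O9 and sits between C6 and C4. C6 bears a methyl group and one hydrogen, while C4 is a plain methylene. Next to C6 stands C2, which carries the furan ring and shares the ring double bond with C3. Here is the step we have to think through: `C[C@H:6]1[C:5](=[O:9])[CH2:4][CH:3]=[C:2]1c1ccoc1>>C/[CH:6]=[C:2](/c1ccoc1)[CH:3]=[CH2:4].[C-:5]#[O+:9]`.

The step drawn here, read from left to right, is a cheletropic loss of carbon monoxide from a cyclic ketone to a diene.

Let us read the two sides against each other. C6-C5 and C4-C5 break, and C5 leaves with O9 as carbon monoxide, drawn with a triple bond between the two atoms. The four carbons left behind form an open chain. C6-C2 rises to a double bond, C3-C4 rises to a double bond, and C2-C3 drops to a single bond. On the right, the methyl group still sits on C6 and the furan ring still sits on C2.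

Before we open the calculation, let us hear what one would expect from the structures alone. The forecaster reasoned that both bonds to C5 would break in a single event, and it expected one transition state with no intermediate. It expected the two bonds to lengthen at unequal pace. The forecaster reasoned that C6 as a tertiary carbon would hold a weaker bond to C5 than the methylene carbon C4 would, so C6-C5 should change before C4-C5. It thought partial radical or cationic character would be better tolerated at C6. The forecaster argued that both sigma bonds would have to stretch a good deal before the diene conjugation and the carbon-oxygen triple bond could pay back, so it judged that the transition state would be late. The forecaster expected the loss of carbon monoxide from this ring to be costly, and it thought the furan conjugation and the methyl group should trim that cost.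

Now we walk along the path. Energies are given in electronic energy at B3LYP-D3(BJ)/def2-SVP in the gas phase, unless something else is named, and a barrier is counted from the minimum at the reactant end of the path. Bond orders are Wiberg bond orders in the IAO basis. We carry two questions with us: where does the top of the climb lie, and how do the two bonds to the carbonyl carbon share the change?

We stop on the climb and look at those two bonds. 25% into the stretch of the path in which the bonds change, the electronic energy at B3LYP-D3(BJ)/def2-SVP in the gas phase stands at 40.8 kcal/mol above the minimum at the reactant end of the path; C6-C5 is 1.66 Å long (bond order 0.84), C4-C5 is 1.98 Å long (0.69).

Next we go to the top of the climb and ask for its place on the path. The transition state lies at 54% of the stretch of the path in which the bonds change. The calculation finds a barrier in electronic energy above the minimum at the reactant end of the path at B3LYP-D3(BJ)/def2-SVP in the gas phase that comes to 56.6 kcal/mol, and right next to that comes a barrier in electronic energy above the minimum at the reactant end of the path at ωB97M-V/def2-TZVP//B3LYP-D3(BJ)/def2-SVP in the gas phase that comes to 59.3 kcal/mol. The blind forecast of 47.0 kcal/mol for the barrier in electronic energy above the minimum at the reactant end of the path at B3LYP-D3(BJ)/def2-SVP in the gas phase came out 9.6 kcal/mol too low.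

Now the position of the saddle among the bond changes. The blind forecast that the transition state would be late does not hold: judged by how far the bond changes have come, the transition state is central.

What about the two breaking bonds, taken one at a time? C6-C5 reaches half of its change at 53% of the stretch of the path in which the bonds change, and C4-C5 reaches half of its change at 42% of that stretch. The blind forecast that C6-C5 would change before C4-C5 along the path is one that the numbers lean against: they put C4-C5 ahead, though not by enough on every measure for a firm call. The forecast that the path would run in one stage holds: along the path the bonds change in one stage.

Beyond the top we stop once more and return to the same two bonds. 73% into the stretch of the path in which the bonds change, the electronic energy at B3LYP-D3(BJ)/def2-SVP in the gas phase stands at 51.2 kcal/mol above the minimum at the reactant end of the path; C6-C5 is 2.23 Å long (bond order 0.22), C4-C5 is 2.49 Å long (0.13). The point at 73% of that stretch is not the path's end: its energy stands 22.5 kcal/mol above the minimum at the product end of the path. The calculation gives a reaction energy of 28.7 kcal/mol in electronic energy between the minima at the two ends of the path at B3LYP-D3(BJ)/def2-SVP in the gas phase.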